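Bonds to make and break, labels as in `Clc1ccccc1[S@:3]([S:8][CH3:2])=[O:4]>>[CH2:2]=[S:8].Clc1ccccc1[S:3][OH:4]`: H2-O4 is new on the product side, and H2-C2 and S8-S3 are gone. The step drawn here, read from left to right, is a syn elimination of a thiosulfinate over five centres, giving a thiocarbonyl compound and a sulfenic acid.

The reactant, `[CH3:2][S:8][S@:3](=[O:4])c1ccccc1Cl`, is the thiosulfinate. S3 carries the aryl ring, the doubly bonded O4 and S8, and it is drawn as a stereocentre. The aryl ring is a benzene ring with a chlorine on the carbon next to the one bearing S3. S8 has two neighbours, S3 and C2. C2 is a methyl carbon: H2, two other hydrogens, and S8 as its one heavy neighbour. H2 passes from C2 to O4.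

The product side is two separate molecules. `[CH2:2]=[S:8]` is the thiocarbonyl compound: C2 there has two hydrogens, and C2-S8 rises to a double bond. `[OH:4][S:3]c1ccccc1Cl` is the sulfenic acid: S3 has two neighbours, the aryl ring and O4, S3-O4 drops to a single bond, and O4 carries the former H2 as a hydroxyl group. The stereo mark on S3 is gone in that drawing. No atom in any of the three molecules carries a formal charge as drawn.

One set of geometries, optimised at B3LYP-D3(BJ)/def2-SVP, serves both levels; reaction energies are differences between the separate, relaxed molecules of the two sides; the comparison is of electronic energies in the gas phase. This step's reaction energy reads 23.2 kcal/mol at M06-2X/def2-TZVP and 24.7 kcal/mol at ωB97M-V/def2-TZVP; the shift is +1.5 kcal/mol. Among the 83 steps counted for this class, the shift has a median of +1.5 kcal/mol, eight of ten from +0.9 kcal/mol to +2.0 kcal/mol; this step is among those counted and lies inside that span. For a further step of this class, its reaction energy at M06-2X/def2-TZVP plus 1.5 kcal/mol stands for the one at ωB97M-V/def2-TZVP, usually to within 0.6 kcal/mol, as far as that span reaches from the median; such a margin covers the move from one level to the other and says nothing of the error left at the second. On this step 23.2 kcal/mol plus 1.5 kcal/mol gives 24.7 kcal/mol, which is the value computed at ωB97M-V/def2-TZVP to the tenth.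

How often such an estimate holds was counted on some computed cases of the class; for further cases it may hold less often.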